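`C[N:6]1C(=O)C=[C:2](O)[CH2:11]1>>[H]/[C-:11]=[N+:6](\C)C(=O)/C=[CH:2]/O` is the first reaction; `C[N:10]1C(N)(N)N[CH:9]=[CH:7]1>>C[N@+:10]12C(N)(N)N[C@H:9]1[CH-:7]2` is the second reaction. Which has the higher barrier, the ring opening of a lactam with a hydrogen shift from carbon to carbon or the closure of a three-membered ring at a ring nitrogen, and is the order found in electronic energy also the order found in free energy?

The first reaction starts from `C[N:6]1C(=O)C=[C:2](O)[CH2:11]1`. The molecule is a lactam with a five-membered ring made of one nitrogen and four carbons. N6 is the ring nitrogen; it bears a methyl group and is bonded on one side to the carbonyl carbon and on the other to C11. C11 is a methylene carbon, and H11 is one of its two hydrogens. C2 is the next ring atom. It bears a hydroxyl group and is joined by a double bond to an unlabelled ring carbon with one hydrogen, which in turn is bonded to the carbonyl carbon and completes the ring. One bond forms and two break. C11-C2 breaks, and the ring opens. C11-H11 breaks and C2-H11 forms: the hydrogen leaves the methylene carbon and arrives on the neighbouring carbon that bears the hydroxyl group. C11-N6, drawn single in the lactam, rises to a double bond in the product. The product `[H]/[C-:11]=[N+:6](\C)C(=O)/C=[CH:2]/O` is an open chain. C11 keeps one hydrogen and carries a formal negative charge, N6 carries a formal positive charge, and the methyl group and the acyl group remain on N6. The chain runs from the carbonyl carbon through the carbon-carbon double bond to C2, which now holds the former H11 beside its hydroxyl group. New at the end are the two formal charges, the double bond from nitrogen to the terminal carbon and a hydrogen on the hydroxyl-bearing carbon; gone is the ring. The atoms C2, H11 and C11 form a ring of three at the saddle point, and N6 stands outside it.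

The second reaction starts from `C[N:10]1C(N)(N)N[CH:9]=[CH:7]1`. This too is a five-membered ring, here with two nitrogens and three carbons, and it holds no oxygen. N10 bears a methyl group; the other ring nitrogen bears a hydrogen. The carbon between the two ring nitrogens carries two amino groups. The ring is completed by C7 and C9, each with one hydrogen, joined by a double bond; C7 is bonded to N10 and C9 to the nitrogen that bears a hydrogen. One bond forms and none breaks. N10-C9 forms across the ring, and C7-C9 drops to a single bond. The product `C[N@+:10]12C(N)(N)N[C@H:9]1[CH-:7]2` is bicyclic. A three-membered ring and a four-membered ring share the new bond. N10, C9 and C7 make up one of them; N10, C9, the nitrogen with a hydrogen and the diamino carbon make up the other. N10 now has four bonds to carbon and a formal positive charge, and C7 keeps its hydrogen and carries a formal negative charge. Every hydrogen of the molecule stays on the atom that held it at the start.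

Read off the drawings, the two share several features. Each starts from a five-membered ring with a methyl-bearing nitrogen, each ends in a structure drawn with a positive nitrogen next to a negative carbon, and each changes a bond at this nitrogen. They part in much else. The lactam has a carbonyl group and a hydroxyl group, two oxygens and one nitrogen; the diamino ring has four nitrogens and no oxygen. One gives up its ring, the other divides its ring into two. In one a carbon-carbon single bond is cut and the carbon-carbon double bond is kept; in the other the carbon-carbon double bond is given up. On the atoms whose bonds change and on the count of molecules, in the first reaction a hydrogen is among the atoms whose bonds form or break, in the second reaction none is; both start from one molecule and end as one.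

The level is ωB97M-V/def2-TZVP on geometries from B3LYP-D3(BJ)/def2-SVP in the gas phase throughout; each barrier is counted from the minimum at the reactant end of the path. Zero-point and thermal terms come from a frequency calculation at B3LYP-D3(BJ)/def2-SVP, at 298.15 K. For the first reaction, in kcal/mol: 90.4 in electronic energy, 85.1 with zero-point energy, 85.4 as an enthalpy, 84.0 as a free energy (harmonic, 1 atm), 84.5 as a free energy (low modes after Grimme, 1 M). The second reaction's barrier in kcal/mol: electronic energy 89.0; with zero-point energy 86.8; enthalpy 86.6; free energy (harmonic, 1 atm) 87.0; free energy (low modes after Grimme, 1 M) 87.0. A move of the standard state from 1 atm to 1 M changes neither free-energy barrier: one species goes in and one saddle point comes out in each reaction. What is left of the last step once the standard state is set aside, +0.5 in the first reaction and 0.0 kcal/mol in the second, is the low modes' treatment after Grimme.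

Between the ring opening with its hydrogen shift and the ring closure at nitrogen, the first reaction's barrier is the higher by 1.4 kcal/mol in electronic energy and the lower by 2.5 kcal/mol in free energy (low modes after Grimme, 1 M): the two have changed places. For the lactam, whose hydrogen H11 passes from C11 to C2, -5.3 kcal/mol is the first reaction's zero-point step; the 830 reactions from one molecule, where a hydrogen goes from carbon to carbon, have a median of -3.7, with the first tenth at -5.2 and the last at -2.7 kcal/mol: it lies below the first. In the closure of N10 onto C9, where every hydrogen stays on its atom, the second reaction's zero-point step, -2.2 kcal/mol, lies between the first and the last tenth of the 5,257 reactions from one molecule with no hydrogen among the atoms whose bonds form or break: median -1.9, first and last tenth -3.3 and -0.8 kcal/mol. Across the pair of ring opening and ring closure, zero-point energy shifts the first reaction's barrier by -5.3 and the second reaction's by -2.2 kcal/mol; 3.1 kcal/mol lies between the two steps, and the lower one is the first reaction's. The lactam is drawn with seven bonds to hydrogen, among them C11-H11, which breaks, and the diamino ring with ten; above 2,500 cm-1 the first reaction has seven modes in the reactant and six at the saddle point, the second ten and ten; in both the first count equals the number of bonds to hydrogen atoms; C11-H11, the one bond to hydrogen that breaks in the first reaction, stands beside one such mode that is missing at its saddle point; the second reaction has no bond to hydrogen that breaks and keeps every such mode. H11 is the hydrogen that changes its partner, from C11 to C2, and the modes above 2,500 cm-1 move the first reaction's barrier by -4.6 and the second's by -0.7 kcal/mol: the first reaction's part is the lower by 3.9 kcal/mol; all other modes together move the first's by -0.7 and the second's by -1.5 kcal/mol. One member of the pair moves a hydrogen and the other keeps all of its hydrogens in place; in this pair, as in 79 of 100 of its kind, the lower zero-point step is that of the reaction with a hydrogen among the atoms whose bonds form or break. The modes above 2,500 cm-1 are the stretches of the bonds to hydrogen; in the first reaction the hydrogen whose bond breaks has no such stretch at the saddle point, and that stretch's zero-point energy comes off the barrier.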